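Study note, the step as drawn: `C(/C=C/c1c[cH:5][cH:4][c:6](c1)N(C[C@]12CC[C@@](CC2)(CC1)c1ccc(cc1)N(C)C)C(=O)C1CCCCC1)(=O)OC.[CH3:8]>>[C:6]1(N(C(C2CCCCC2)=O)C[C@]23CC[C@](CC2)(CC3)c2ccc(cc2)N(C)C)C=C(/C=C/C(OC)=O)C=[CH:5][C@H:4]1[CH3:8]`.

Seeing these structures, the forecaster thought that the methyl radical would attack a ring carbon of the substituted benzene and give a cyclohexadienyl radical. The change drawn is an attack of a small carbon radical at a ring carbon of a six-membered aromatic ring.

The forecaster reasoned that adding at C4 would place the unpaired spin on C5, on C6 and on the ring carbon para to C4. It reasoned that spin on that para carbon would spread into the carbon-carbon double bond and the ester group. The forecaster judged the resulting extended radical to be strongly stabilised. The nitrogen on C6 was thought to add only a small further stabilisation. The forecaster assumed that the amide would be twisted out of the ring plane. The groups on that nitrogen should slightly hinder approach at C4. A small methyl radical and a long forming bond should keep that penalty modest.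

For the barrier, the forecaster reasoned from the small electronic barrier of methyl addition to plain benzene. It argued that conjugation at this position should lower that value. Hindrance at C4 should take a little of that back. The forecaster reasoned that the lost translational and rotational entropy and the zero-point change would add a further penalty in free energy. It assumed that low modes in this floppy substrate would change that only a little.

The forecaster judged that the transition state would be early because the addition should be clearly exothermic in electronic terms. It expected the stabilised product to push it slightly earlier than for benzene. The forming C4-C8 bond should thus be long.

Now the calculation. Behind both geometries and energies stands the neural network potential OrbMol v2. For these notes, barriers count from the separate molecules, as gas-phase free energy (298 K, 1 atm, low modes after Grimme).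

The overall step comes to a reaction energy of -11.1 kcal/mol between the isolated, relaxed molecules of both sides. The addition itself faces a 16.1 kcal/mol barrier. The blind forecast of 16.0 kcal/mol for the barrier proved 0.1 kcal/mol too low. The path was followed from one initial conformer.

Now the two ring bonds at C4. In the drawn product C4 carries the new methyl group, and C4-C6 and C5-C4 are both single bonds. The ring shows C4-C6 of length 1.39 Å at the reactant end of the path and a C5-C4 distance of 1.39 Å in the path's first minimum. The saddle point has C4-C6 at 1.41 Å at the transition state and a C5-C4 distance of 1.41 Å in the transition state. The third picture has C4-C6 measuring 1.50 Å at the path's product end and a C5-C4 distance of 1.50 Å at the product end of the path.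

Then the forming bond. The new bond shows C4-C8 of length 1.54 Å at the path's product end. The saddle point has C4-C8 of length 2.23 Å in the transition structure. The guess of 2.31 Å for C4-C8 lay 0.08 Å too long. The potential aims to copy ωB97M-V in def2-TZVPD. To match DFT on steps of this kind, the energy of the separated reactants was raised by four tenths of a kcal/mol.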